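`C[C@:6](O)([O:8]N)[CH:2]=[O:4]`

Let us start with the bonds. C2-O8 forms and C6-O4 forms, while C6-O8 breaks, and C2-O4 drops to a single bond. We draw the starting molecule as `C[C@:6](O)([O:8]N)[CH:2]=[O:4]`. C6 carries a methyl group, a hydroxyl group, the aminooxy oxygen O8 and the aldehyde carbon C2. In the product, `C[C@@:6]1(O)[O:4][C@H:2]1[O:8]N`, O8 sits on C2, and O4 bridges C2 and C6, so a ring of three atoms has closed. What we are looking at is a shift of O8 from one carbon to its neighbour, while the carbonyl oxygen takes the vacated place on C6.

At the saddle point the reacting atoms C2, O4, C6 and O8 form a ring of four atoms. The saddle point and the minima on both sides were optimised at B3LYP-D3(BJ)/def2-SVP in the gas phase, and the other levels are single points on those geometries.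

Now the questions we put on the board. How high is the climb for this exchange of oxygens? How does the number move when we keep the geometries and change the level? And where does the product end lie against the reactant end?

Before any energy, we fix the convention: unless something else is named, an energy here is an electronic energy at B3LYP-D3(BJ)/def2-SVP in the gas phase, and a barrier is counted from the minimum at the reactant end of the path.

For the climb, the barrier in electronic energy above the minimum at the reactant end of the path in the gas phase, always with the saddle point and the minima on both sides as optimised at B3LYP-D3(BJ)/def2-SVP, comes to 52.8 kcal/mol at B3LYP-D3(BJ)/def2-SVP, 57.4 kcal/mol at M06-2X/def2-TZVP and 55.0 kcal/mol at ωB97M-V/def2-TZVP.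

Next we turn to the two ends of the path. The geometry's own level yields a reaction energy of 17.9 kcal/mol in electronic energy between the minima at the two ends of the path at B3LYP-D3(BJ)/def2-SVP in the gas phase. On the same structures we then find a reaction energy of 14.8 kcal/mol in electronic energy between the minima at the two ends of the path at M06-2X/def2-TZVP//B3LYP-D3(BJ)/def2-SVP in the gas phase. The third level in our row comes with a reaction energy of 16.6 kcal/mol in electronic energy between the minima at the two ends of the path at ωB97M-V/def2-TZVP//B3LYP-D3(BJ)/def2-SVP in the gas phase.

What remains is the shift of the barrier against the geometry's own level, in the same order of levels. For one, going from B3LYP-D3(BJ)/def2-SVP to M06-2X/def2-TZVP//B3LYP-D3(BJ)/def2-SVP, in electronic energy in the gas phase, raises the barrier, counted from the minimum at the reactant end of the path, by 4.6 kcal/mol. For the other, going from B3LYP-D3(BJ)/def2-SVP to ωB97M-V/def2-TZVP//B3LYP-D3(BJ)/def2-SVP, in electronic energy in the gas phase, raises the barrier, counted from the minimum at the reactant end of the path, by 2.2 kcal/mol.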